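A: Start with what sits where. `c1cncc([C:9]2=[CH:3][C@@H:4]([SiH3:5])[CH:6]=[CH:1]2)c1>>c1cncc([C:9]2=[CH:1][C@H:6]([SiH3:5])[CH:4]=[CH:3]2)c1` The silyl group is on C4, the one saturated ring carbon, which also carries a hydrogen. The pyridyl ring is on C9.

B: What are the neighbours of C4?

A: In the ring, C3 and C6. Each of these carries one hydrogen and belongs to a double bond. The ring has five members, all of them carbon. Its double bonds are drawn at C9-C3 and C6-C1.

B: And where does C9 stand relative to the carbon that holds silicon?

A: C9 is bonded to neither C4 nor C6. C3 links C9 to C4, and C1 links C9 to C6. C4 and C6 are direct neighbours, so the silyl group crosses one ring bond.

B: Then list what has to change between the two sides as drawn.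

A: Si5-C4 breaks and Si5-C6 forms. C4-C3 rises to a double bond, and C1-C9 rises to a double bond. C6-C1 drops to a single bond, and C9-C3 drops to a single bond. C6 is then the saturated carbon that holds silicon, and the pyridyl ring stays on C9. The step drawn here, read from left to right, is a [1,5]-sigmatropic shift of a silyl group around a cyclopentadiene ring.

B: What would one have expected from the structures alone, with no calculation at hand?

A: The forecaster reasoned that the two sides were mirror images of one another. It expected the transition state at the midpoint, with silicon equidistant from C4 and C6.

B: And the height of the barrier?

A: The forecaster argued that silicon was a good migrating group, since its bonds were long and polarizable. It expected the pyridyl ring on its remote carbon to have a small effect on the barrier. The forecaster inferred a figure for the barrier from those two points.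

B: What about the two bonds at silicon?

A: The forecaster assumed that breaking Si5-C4 and forming Si5-C6 would go in concert, neither preceding the other. It expected one smooth stage with no intermediate on the way.

B: Then to the calculation. On what footing do its energies stand?

A: For the energies, the level is B3LYP-D3(BJ)/def2-SVP in the gas phase and the energies are given in electronic energy, unless something else is named; a barrier is counted from the minimum at the reactant end of the path. For the bonds, charges are IAO charges and bond orders are Wiberg bond orders in the IAO basis.

B: Take the path from the reactant end. What is there to look at?

A: The silicon atom and its distances to the two ring carbons C4 and C6. At 1% of the stretch of the path in which the bonds change the electronic energy at B3LYP-D3(BJ)/def2-SVP in the gas phase is 2.4 kcal/mol above the minimum at the reactant end of the path, with Si5-C6 at 2.58 Å (bond order 0.07), Si5-C4 at 1.94 Å (0.77).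

B: Next, the top of the path. Where along the stretch does it come?

A: The transition state comes at 50% of the stretch of the path in which the bonds change. The pair of silicon distances is again the thing to read at that point: at 50% of the stretch of the path in which the bonds change the electronic energy at B3LYP-D3(BJ)/def2-SVP in the gas phase is 14.1 kcal/mol above the minimum at the reactant end of the path, with Si5-C6 at 2.16 Å (bond order 0.42), Si5-C4 at 2.16 Å (0.42).

B: How high is that summit, counted as a barrier?

A: The climb comes out as a 14.1 kcal/mol barrier in electronic energy above the minimum at the reactant end of the path at B3LYP-D3(BJ)/def2-SVP in the gas phase. Beside it stands a 12.6 kcal/mol barrier in electronic energy above the minimum at the reactant end of the path at ωB97M-V/def2-TZVP//B3LYP-D3(BJ)/def2-SVP in the gas phase. On the height, the blind forecast of 15.0 kcal/mol for the barrier in electronic energy above the minimum at the reactant end of the path at B3LYP-D3(BJ)/def2-SVP in the gas phase came out 0.9 kcal/mol too high, which counts as a hit.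

B: And the place of the summit on the path?

A: The blind forecast that the transition state would be central holds: judged by how far the bond changes have come, the transition state is central.

B: In what sequence do the two silicon bonds change?

A: Si5-C6 reaches half of its change at 50% of the stretch of the path in which the bonds change, and Si5-C4 reaches half of its change at 50% of that stretch. The blind forecast that the two bonds would change together along the path is left without a verdict here.

B: And how many stages does the whole path have?

A: The forecast that the path would run in one stage holds: the path has a single stage.

B: Now go over the top. What do the two distances look like there?

A: Silicon is still the atom to watch, with its contacts to C6 and C4. At 74% of the stretch of the path in which the bonds change the electronic energy at B3LYP-D3(BJ)/def2-SVP in the gas phase is 8.4 kcal/mol above the minimum at the reactant end of the path, with Si5-C6 at 1.99 Å (bond order 0.70), Si5-C4 at 2.38 Å (0.15). The point at 74% of that stretch is not the path's end: its energy stands 8.5 kcal/mol above the minimum at the product end of the path. The calculation gives a reaction energy of -0.1 kcal/mol in electronic energy between the minima at the two ends of the path at B3LYP-D3(BJ)/def2-SVP in the gas phase.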